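In the reaction `C[Si](C)(C)[C:7](=[CH2:4])[CH-:1][N+:5]#[C:2]C>>C[Si](C)(C)[C:7]1=[CH:1][N:5]=[C:2](C)[CH2:4]1`, a methyl group sits on C2, one reacting atom, and a trimethylsilyl group sits on C7, next to the other reacting atom, the methylene carbon C4. As drawn, from left to right, this step is a 1,5-electrocyclisation of a C-vinyl nitrile ylide. In the reactant, C4 is doubly bonded to C7, and C7 is singly bonded to C1. C1 bears one hydrogen and the formal negative charge. C1 is singly bonded to N5, which bears the formal positive charge and is triply bonded to C2. The five-atom chain of C4, C7, C1, N5 and C2 thus ends in the two reacting atoms. The new bond C2-C4 forms between these ends. In the same step, C2-N5 drops to a double bond, C7-C4 drops to a single bond and C1-C7 rises to a double bond. The product is an uncharged five-membered ring, closed through the new bond, with C4 as its methylene carbon. Both barriers count from the reactant at its lowest located minimum, at B3LYP-D3(BJ)/def2-SVP in the gas phase, with geometries and harmonic frequencies of that level; in this class one molecule passes through the saddle point. Vibrations keep half a quantum each even at absolute zero: the zero-point energy; its change on the way to the saddle point goes into the barrier. This step's barrier is 13.4 kcal/mol in electronic energy and 12.7 kcal/mol with zero-point energy: a correction of -0.7 kcal/mol. 73 steps of the class are counted: their median correction is -0.5 kcal/mol, and four of five run from -0.6 kcal/mol to -0.3 kcal/mol; this step's correction lies under that range. On a further step of the class take 0.5 kcal/mol off the electronic barrier and keep a margin of 0.2 kcal/mol: that held in at least four of five counted steps. 13.4 kcal/mol less 0.5 kcal/mol leaves 12.9 kcal/mol; computed: 12.7 kcal/mol; the gap, 0.2 kcal/mol, lies inside the margin; the margin is the longer of that range's two sides from the median, so a step beyond the end nearer the median can still lie inside it.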